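Notes to self, the step as drawn: `C([C@H]1C[C@]2(C[C@H]([N:2]1Cc1ccccc1)CC)N(c1ccccc1)C(=O)N(C2=O)Cc1ccc([N+]([O-])=O)cc1)C.CNC(=O)[CH2:3][Cl:1]>>CC[C@@H]1C[C@]2(C[C@H](CC)[N@+:2]1(Cc1ccccc1)[CH2:3]C(=O)NC)C(=O)N(Cc1ccc([N+](=O)[O-])cc1)C(=O)N2c1ccccc1.[Cl-:1]`.

The first thing the forecaster pictured on seeing these structures was a neutral amine and a neutral chloride giving a cation and a chloride anion. The drawing shows an SN2 attack on an alkyl halide by a tertiary amine.

The forecaster reasoned that nothing around the two molecules would stabilise the growing separation of charge. It expected this to be the main thing pushing the barrier up. It reasoned that the carbon-chlorine bond would have to stretch beyond its normal length before the ion pair gained enough electrostatic attraction. Two helpers were expected on the other side. The forecaster thought the amide carbonyl next to C3 would make C3 more electrophilic. It assumed the amide hydrogen might lean toward the departing chloride and offer a stabilising contact. These effects should lower the barrier compared with a plain alkyl chloride.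

Against them, the forecaster judged that a quaternary centre at N2 would be costly. It pictured N2 in a piperidine ring between two ethyl-bearing carbons with a benzyl group on it and a spiro ring system opposite. That cost should keep N2-C3 somewhat longer at the saddle point than for a small amine. The forecaster concluded that N2-C3 would be fairly advanced at the saddle point but restrained by that cost. It expected C3-Cl1 to be clearly stretched there. It reasoned that bringing two molecules together would add a free-energy cost on top of the electronic barrier.

The origin of the energies and coordinates is the neural network potential OrbMol v2. One convention for these notes: gas-phase free energy (low modes after Grimme, 1 atm and 298 K) is meant, measured from the separate molecules, except where stated. One more for the bonds: the charges and the Wiberg bond orders come from GFN2-xTB.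

Take the bond to chlorine. The reactant has C3-Cl1 of length 1.79 Å at the start of the path. The saddle point shows C3-Cl1 measuring 2.38 Å in the transition structure. The forecast of 2.40 Å for C3-Cl1 is 0.02 Å longer than the calculated value.

Now the bond to N2. The same saddle point has N2-C3 measuring 2.02 Å at the saddle point. The guess of 2.02 Å for N2-C3 is exactly the calculated value. The product carries an N2-C3 distance of 1.50 Å in the path's last minimum.

Back at the saddle point for the bonding picture. The transition state carries an N2-C3 bond order of 0.40 in the transition structure, next to a C3-Cl1 bond order of 0.44.

Now the energy. The calculation arrives at a 47.9 kcal/mol barrier. The blind forecast of 35.0 kcal/mol for the barrier lies 12.9 kcal/mol under the calculated value. The path was traced from a single initial conformer. The potential imitates ωB97M-V with def2-TZVPD.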